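Let's start with what you can read off the drawing. In `C[N:3]=[N+:5]=[N-:6]` a methyl group sits on N3, and in `C1CC[C:1](C2CC2)=[CH:2]C1` a cyclopropyl group sits on C1 of the six-membered ring, while C2 carries one hydrogen. The whole step as drawn is `C[N:3]=[N+:5]=[N-:6].C1CC[C:1](C2CC2)=[CH:2]C1>>C[N:3]1[N:5]=[N:6][C@@:1]2(C3CC3)CCCC[C@@H:2]12`. Which bonds change? N3-C2 forms and N6-C1 forms, C2-C1 drops to a single bond, and N3-N5 drops to a single bond. The atoms N3, N5, N6, C1 and C2 end up in a five-membered ring fused to the six-membered ring. The step drawn here, read from left to right, is a 1,3-dipolar cycloaddition of an azide to an alkene.

What would you expect from the structures alone? The forecaster reasoned that the substituents on the double bond would make the alkene slightly more nucleophilic. The forecaster expected a barrier typical of an azide adding to an electron-neutral alkene, somewhat elevated by the trisubstitution. And the energy of the whole step? The forecaster reasoned that two new bonds would outweigh the two pi bonds lost. It expected the new ring and the lost azide conjugation to count against that only in part.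

Now, how high is the barrier? First you need the convention: unless something else is named, an energy here is an electronic energy at ωB97M-V/def2-TZVP on geometries from B3LYP-D3(BJ)/def2-SVP in the gas phase and a barrier is counted from the separated molecules. For this saddle point the calculation finds a 22.3 kcal/mol barrier above the separated molecules, in electronic energy at ωB97M-V/def2-TZVP//B3LYP-D3(BJ)/def2-SVP in the gas phase. The blind forecast of 22.0 kcal/mol for the barrier in electronic energy above the separated molecules at ωB97M-V/def2-TZVP//B3LYP-D3(BJ)/def2-SVP in the gas phase was 0.3 kcal/mol too low, which counts as a hit.

But where do you start counting? Put the zero at the complex, and the same saddle point stands at a 27.4 kcal/mol barrier above the complex of the two partners, in electronic energy at ωB97M-V/def2-TZVP//B3LYP-D3(BJ)/def2-SVP in the gas phase. How far apart do the two zeros lie? Counted from the complex of the two partners the barrier in electronic energy at B3LYP-D3(BJ)/def2-SVP in the gas phase is 6.8 kcal/mol higher than counted from the separated molecules. One caution: in a basis of this size each partner borrows the other's basis functions once the two are close, which lowers the complex and the transition state by a few kcal/mol against the separated molecules (basis-set superposition).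

Now keep the geometries and change the method. With the saddle point and the minima on both sides kept as optimised at B3LYP-D3(BJ)/def2-SVP, the barrier in electronic energy above the separated molecules in the gas phase comes to 16.0 kcal/mol at B3LYP-D3(BJ)/def2-SVP, 20.5 kcal/mol at B3LYP-D3(BJ)/def2-TZVP, 25.3 kcal/mol at M06-2X/def2-TZVP, 24.9 kcal/mol at ωB97X-D/def2-TZVP and 22.3 kcal/mol at ωB97M-V/def2-TZVP. Read as a shift, with B3LYP-D3(BJ)/def2-SVP as the reference, B3LYP-D3(BJ)/def2-TZVP//B3LYP-D3(BJ)/def2-SVP gives a barrier, counted from the separated molecules, that is 4.5 kcal/mol higher, in electronic energy in the gas phase. Likewise, with B3LYP-D3(BJ)/def2-SVP as the reference, M06-2X/def2-TZVP//B3LYP-D3(BJ)/def2-SVP gives a barrier, counted from the separated molecules, that is 9.3 kcal/mol higher, in electronic energy in the gas phase. The third shift is this one: with B3LYP-D3(BJ)/def2-SVP as the reference, ωB97X-D/def2-TZVP//B3LYP-D3(BJ)/def2-SVP gives a barrier, counted from the separated molecules, that is 8.9 kcal/mol higher, in electronic energy in the gas phase.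

And what does a surrounding continuum do? The barrier, counted from the separated molecules, rises by 1.1 kcal/mol on the way from the gas phase into a conductor-like polarizable continuum model of acetonitrile, at B3LYP-D3(BJ)/def2-SVP, in electronic energy. Next, the barrier, counted from the separated molecules, moves by 0.2 kcal/mol on the way from the gas phase into the SMD (solvation model based on density) continuum model of acetonitrile, at B3LYP-D3(BJ)/def2-SVP, in electronic energy: the two values count as about the same. In the third case, the barrier, counted from the separated molecules, moves by 0.7 kcal/mol on the way from the gas phase into a conductor-like polarizable continuum model of toluene, at B3LYP-D3(BJ)/def2-SVP, in electronic energy: the two values count as about the same. In the fourth, the barrier, counted from the separated molecules, moves by 0.1 kcal/mol on the way from the gas phase into the SMD (solvation model based on density) continuum model of toluene, at B3LYP-D3(BJ)/def2-SVP, in electronic energy: the two values count as about the same.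

So where does the step lead? The path closes with a reaction energy of -25.3 kcal/mol between the minima at the two ends of the path, in electronic energy at ωB97M-V/def2-TZVP//B3LYP-D3(BJ)/def2-SVP in the gas phase. The geometry's own method has a reaction energy of -19.8 kcal/mol between the minima at the two ends of the path, in electronic energy at B3LYP-D3(BJ)/def2-SVP in the gas phase. The two sides stand at a reaction energy of -34.0 kcal/mol between the separate, relaxed molecules of the two sides, in electronic energy at ωB97M-V/def2-TZVP//B3LYP-D3(BJ)/def2-SVP in the gas phase. The blind forecast of -25.0 kcal/mol for the reaction energy in electronic energy between the separate, relaxed molecules of the two sides at ωB97M-V/def2-TZVP//B3LYP-D3(BJ)/def2-SVP in the gas phase was 9.0 kcal/mol too high.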